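On seeing `[H]/N=[C:9](\N)[CH2:6]/[CH:2]=[O+:8]\[NH-:1]` beside `[H]/N=[C:9](\N)[NH:1][O:8][CH:2]=[CH2:6]`, the forecaster pictured a single cyclic event. It reasoned that the nitrogen lone pair, the carbon-carbon sigma bond and the carbon-oxygen pi bond would shift around a loop of atoms. As drawn, N1 bears a formal negative charge and O8 a formal positive one, and C9 carries an imine nitrogen and an amino group. In the product N1-C9 is a new bond, C9-C6 is lost, and neither charge remains.

How high would the climb be? The forecaster argued that the nitrogen groups on C9 should make that carbon resist an attacking nucleophile, and that this should push the barrier up. It thought that C9 would have to be tied to both N1 and C6 at once, in an awkward arrangement like a substitution from the front side. The forecaster reasoned that cancelling the formal charges would help on the later part of the way. It expected a barrier that a reaction could still pass.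

Where would the saddle point lie? The forecaster judged that a product so much more stable than the starting material should keep the transition state from being late. It also thought that C9 would need to pyramidalize before the carbon-carbon bond could give way. From these two pulls it concluded that the transition state would be central, and that both partial bonds would be stretched to about the same distance, the breaking one expected a shade longer.

Now to the optimised structures, starting with the new bond. The saddle point has N1-C9 at 1.87 Å at the transition state, against N1-C9 at 1.41 Å at the product end of the path. For this distance, the blind forecast of 2.00 Å for N1-C9 at the transition state came out 0.13 Å too long, which counts as a hit.

The bond that must go is taken up next. It begins with C9-C6 at 1.53 Å at the reactant end of the path, and the saddle point shows C9-C6 at 1.70 Å at the transition state. The forecast of 2.10 Å for C9-C6 came out 0.40 Å too long.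

How far have the two bonds come in terms of electrons? A convention is needed: the charges are IAO charges and the bond orders are of Wiberg's kind, in the IAO basis, at B3LYP-D3(BJ)/def2-SVP. By that measure the calculation finds a bond order of 0.51 for N1-C9 at the transition state and a bond order of 0.72 for C9-C6. Counted as progress, N1-C9 has made 48% of its change in bond order, while C9-C6 has made 24% of its change in bond order. The neighbouring bonds have a bond order of 1.24 for C2-C6 and a bond order of 1.32 for C2-O8. As for the course of events, along the path the bonds change in one stage, and along the path N1-C9 changes before C9-C6.

What does that say about the place of the saddle point on the path? Across both bonds, the two forming and breaking bonds have made 36% of their change in bond order on average at the transition state. On the position, then: the blind forecast that the transition state would be central does not hold: the transition state is early.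

The energies remain, and they need their convention too: barriers are counted from the minimum at the reactant end of the path; unless something else is named they are given in electronic energy, in the gas phase, at ωB97M-V/def2-TZVP//B3LYP-D3(BJ)/def2-SVP. From end to end the step has a reaction energy in electronic energy between the minima at the two ends of the path at ωB97M-V/def2-TZVP//B3LYP-D3(BJ)/def2-SVP in the gas phase that comes to -44.3 kcal/mol. The height of the saddle point was evaluated with three functionals on one set of geometries. The functional of the geometries itself yields a barrier of 27.8 kcal/mol in electronic energy above the minimum at the reactant end of the path at B3LYP-D3(BJ)/def2-SVP in the gas phase. A second functional yields a barrier of 25.1 kcal/mol in electronic energy above the minimum at the reactant end of the path at M06-2X/def2-TZVP//B3LYP-D3(BJ)/def2-SVP in the gas phase. The third yields a barrier of 24.0 kcal/mol in electronic energy above the minimum at the reactant end of the path at ωB97M-V/def2-TZVP//B3LYP-D3(BJ)/def2-SVP in the gas phase. Against that value, the blind forecast of 28.0 kcal/mol for the barrier in electronic energy above the minimum at the reactant end of the path at ωB97M-V/def2-TZVP//B3LYP-D3(BJ)/def2-SVP in the gas phase came out 4.0 kcal/mol too high.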